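Two molecules must become one ring through two new bonds: do those bonds grow in one sweep, or does one of them get there ahead of the other? Start with what you are given: `CS(=O)(=O)[N:6]=[N+:1]=[N-:4].CC(C)(C)[C:2]#[CH:7]>>CC(C)(C)[c:2]1[n:4][n:1][n:6](S(C)(=O)=O)[cH:7]1`. As drawn, from left to right, this step is a 1,3-dipolar cycloaddition of an azide to an alkyne. Partner A is `CS(=O)(=O)[N:6]=[N+:1]=[N-:4]`, which bears N1, N4 and N6, and partner B is `[CH:7]#[C:2]C(C)(C)C`, which bears C2 and C7.

Now read the drawing with me. Walk along the nitrogen chain in partner A and you meet N6, N1 and N4, in that order. N6 carries the methylsulfonyl group, and N4 is the terminal nitrogen. In partner B, C2 carries the tert-butyl group and C7 carries the hydrogen. Two bonds form: N6-C7 and N4-C2. Count round the product and you find a five-membered ring of three nitrogens and two carbons.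

So what do you need to ask? How long are the forming bonds at the saddle point, and how far has each one come? Which partner gives electrons? What does it cost to bend each partner into shape? And how high is the climb?

Take the lengths. The saddle point shows N6-C7 at 2.19 Å and N4-C2 at 2.22 Å at the transition state. For scale, the path finishes with N6-C7 at 1.37 Å at the product end of the path and N4-C2 at 1.37 Å.

How far along is that? Before you answer, one definition: by bond order is meant the Wiberg bond order in the IAO basis, by charge the IAO charge, at B3LYP-D3(BJ)/def2-SVP. The transition state carries an N6-C7 bond order of 0.27 at the transition state and an N4-C2 bond order of 0.29. On average the two forming bonds stand at 22% of their change in bond order, and this is an early transition state. Now back to the opening question. At the transition state, N6-C7 and N4-C2 are about equally far along, and along the path N6-C7 and N4-C2 change together. The path runs in one stage. What about the bonds already drawn in the two partners? The same structure has an N1-N4 bond order of 2.18 at the transition state and a C7-C2 bond order of 2.54.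

Which way do the electrons go? In the calculation, partner B has given up 0.08 e of charge at the transition state, and partner A has taken up 0.08 e of charge at the transition state. Turn to the frontier orbitals and you see that the gap from the HOMO of partner B to the LUMO of partner A at B3LYP-D3(BJ)/def2-SVP, 5.2 eV, is smaller than the gap from the HOMO of partner A to the LUMO of partner B at B3LYP-D3(BJ)/def2-SVP, 9.6 eV.

Now we can talk about energy. Energies are given in electronic energy at ωB97M-V/def2-TZVP//B3LYP-D3(BJ)/def2-SVP in the gas phase and a barrier is counted from the complex of the two partners, unless something else is named. How high is the climb? The calculation gives a barrier of 24.3 kcal/mol at ωB97M-V/def2-TZVP//B3LYP-D3(BJ)/def2-SVP in the gas phase, in electronic energy, above the complex of the two partners. And the bending? The electronic distortion energy of partner B at B3LYP-D3(BJ)/def2-SVP in the gas phase, 8.2 kcal/mol, is smaller than that of partner A, 22.2 kcal/mol. Once bent, the partners meet with an electronic interaction energy of -16.8 kcal/mol between the two distorted partners at the transition state at B3LYP-D3(BJ)/def2-SVP in the gas phase.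

Where does the step end? Its close comes with a reaction energy of -62.5 kcal/mol at ωB97M-V/def2-TZVP//B3LYP-D3(BJ)/def2-SVP in the gas phase, in electronic energy, between the minima at the two ends of the path.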